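I start with what is drawn. Partner A is `C[C:7]#[N+:5][O-:4]`, which bears O4, N5 and C7, and partner B is `C/[CH:2]=[CH:9]\Cl`, which bears C2 and C9. Written out, the step is `C[C:7]#[N+:5][O-:4].C/[CH:2]=[CH:9]\Cl>>C[C:7]1=[N:5][O:4][C@H:9](Cl)[C@@H:2]1C`. C7 carries a methyl group and is triply bonded to N5, which bears the formal positive charge. O4 bears the formal negative charge. On the other molecule, C2 carries a methyl group and C9 carries the chlorine, and the two substituents are cis across the double bond.

Which bonds have to change? C7-C2 forms. O4-C9 forms. That closes a ring of five atoms. The triple bond C7-N5 drops to a double bond, and C2-C9 drops to a single bond. Nothing breaks outright.

Now, what would one expect before any number? The forecaster reasoned that the carbon end of the three-atom unit is the stronger bond-former and that oxygen is the weaker one. It thought that the chlorinated carbon would be a poor partner for oxygen. The carbon-carbon contact should therefore be the shorter one at the saddle point and the more developed in bond order. For the climb, the forecaster assumed an ordinary value for this kind of ring closure. It expected some added cost from the cis pair of substituents, neither of which it judged to help.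

I go to the geometry. The optimised saddle point has 2.17 Å for C7-C2 and 2.35 Å for O4-C9 at the transition state. On the carbon-carbon contact, the forecast of 2.20 Å for C7-C2 was 0.03 Å too long, which counts as a hit. The forecast of 2.38 Å for O4-C9 was 0.03 Å too long, which counts as a hit.

How far have the bonds come? A convention is needed here: by bond order is meant the Wiberg bond order in the IAO basis, by charge the IAO charge, at B3LYP-D3(BJ)/def2-SVP. I find a bond order of 0.32 for C7-C2 at the transition state and a bond order of 0.22 for O4-C9. Followed over the whole course, along the path O4-C9 lags behind C7-C2. As to the saddle point alone, the blind forecast that C7-C2 would be further along than O4-C9 at the transition state has the numbers leaning in its favour: they put C7-C2 ahead, though not by enough on every measure for a firm call. Where does that point lie between the two ends? This is an early transition state, and the path runs in one stage.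

What does it cost to bend each molecule into shape? Energies begin here, and what follows is electronic energy at ωB97M-V/def2-TZVP on geometries from B3LYP-D3(BJ)/def2-SVP in the gas phase wherever nothing else is named, with each barrier counted from the separated molecules. In the calculation, the electronic distortion energy of partner A at B3LYP-D3(BJ)/def2-SVP in the gas phase, 19.9 kcal/mol, is larger than that of partner B, 6.5 kcal/mol. Against these stands an electronic interaction energy of -13.6 kcal/mol between the two distorted partners at the transition state at B3LYP-D3(BJ)/def2-SVP in the gas phase.

Now the height. The computed climb is a 17.2 kcal/mol barrier in electronic energy above the separated molecules at ωB97M-V/def2-TZVP//B3LYP-D3(BJ)/def2-SVP in the gas phase. Set against that value, the blind forecast of 15.0 kcal/mol for the barrier in electronic energy above the separated molecules at ωB97M-V/def2-TZVP//B3LYP-D3(BJ)/def2-SVP in the gas phase was 2.2 kcal/mol too low. Where does the step end? The ring closure comes with a -50.2 kcal/mol reaction energy in electronic energy between the separate, relaxed molecules of the two sides at ωB97M-V/def2-TZVP//B3LYP-D3(BJ)/def2-SVP in the gas phase.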